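`C[N+:6](C)([O-:5])[CH2:4]/[CH:1]=[CH:2]/C(F)(F)F`

C2-O5 has to be made and C4-N6 has to be broken in `C[N+:6](C)([O-:5])[CH2:4]/[CH:1]=[CH:2]/C(F)(F)F>>C[N:6](C)[O:5][C@@H:2](C(F)(F)F)[CH:1]=[CH2:4]`.

As drawn, from left to right, this step is a [2,3]-Meisenheimer rearrangement of an allylic amine oxide.

What does the reactant look like at these atoms? `C[N+:6](C)([O-:5])[CH2:4]/[CH:1]=[CH:2]/C(F)(F)F` is one neutral molecule with two formal charges, plus on N6 and minus on O5. N6 carries two methyl groups, O5 and the methylene carbon C4. C4 is joined to C1, and C1 is double-bonded to C2, with the double bond drawn E. C2 carries one hydrogen and the trifluoromethyl group.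

How are the two ends of the new bond linked? O5 and C2 are the ends of a chain of five atoms: O5, N6, C4, C1, C2.

What happens to the double bond? It changes place: C1-C4 rises to a double bond, and C2-C1 drops to a single bond.

What is new in the product, `[CH2:4]=[CH:1][C@@H:2]([O:5][N:6](C)C)C(F)(F)F`? O5 now stands on C2, and the formal charges are gone. C2 is a stereocentre, drawn as one configuration, and bears O5, hydrogen, the trifluoromethyl group and C1. C4 is now a terminal methylene end.

In the steps of this class one molecule passes through the saddle point; either barrier is a height above the reactant at its lowest located minimum; energies, harmonic frequencies and geometries are from B3LYP-D3(BJ)/def2-SVP, gas phase.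

A barrier with zero-point energy is the electronic barrier plus the change in the energy that vibrations retain at absolute zero.

In electronic energy the barrier is 9.8 kcal/mol, with zero-point energy 8.4 kcal/mol: this step's correction comes to -1.4 kcal/mol.

91 steps of the class are counted: their median correction is -1.5 kcal/mol, and four of five run from -1.9 kcal/mol to -0.9 kcal/mol; this step's correction lies inside that range.

A margin of 0.6 kcal/mol around the electronic barrier less 1.5 kcal/mol took in at least four in five of these steps: keep it for a further step.

9.8 kcal/mol less 1.5 kcal/mol leaves 8.3 kcal/mol; computed: 8.4 kcal/mol; the gap, 0.1 kcal/mol, lies inside the margin. This step's electronic barrier is better taken from ωB97M-V/def2-TZVP, which on the same geometries gives 20.3 kcal/mol.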